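`C[N+:7](=[CH2:6])[N-:8]C(=O)c1ccccc1.FC(F)(F)[C:2]#[CH:1]>>C[N:7]1[CH2:6][CH:1]=[C:2](C(F)(F)F)[N:8]1C(=O)c1ccccc1`

`C[N+:7](=[CH2:6])[N-:8]C(=O)c1ccccc1.C[C:2]#[CH:1]>>C[N:7]1[CH2:6][CH:1]=[C:2](C)[N:8]1C(=O)c1ccccc1`

Each of the two reactions drawn here, read from left to right, is a 1,3-dipolar cycloaddition of an azomethine imine to an alkyne.

Same in the trifluoromethyl member and the methyl member: the azomethine imine. Its methylene carbon C6 is double-bonded to N7, which carries the positive charge and a methyl group of its own. N7 is bonded to N8, which carries the negative charge and a benzoyl group. The dipole's two ends are C6 and N8, with N7 in the middle. Also the same in both: the partner is a terminal alkyne, with a hydrogen on C1 and a substituent on C2.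

Bonds, for both reactions: C6-C1 forms and N8-C2 forms. No bond breaks as drawn. C6-N7 drops to a single bond. C1-C2 is a triple bond in the alkyne and a double bond in the product.

The one change sits on C2: the trifluoromethyl member has a trifluoromethyl group there, the methyl member a methyl group. The varied group stands directly on an atom that gains a bond, namely the new bond to N8. C1, the other alkyne carbon, is one atom further along.

Each product has a five-membered ring with two nitrogens side by side and no formal charges. Going round the ring: N8, N7, C6, C1, C2. N7 keeps its methyl group, N8 its benzoyl group, and C2 its varied group.

The barriers are told in electronic energy, all of them at B3LYP-D3(BJ)/def2-SVP; two barriers that lie 1.0 kcal/mol or less apart count as too close to call; each structure is the one optimised in the gas phase, and the solvent model is laid on it by a single point; the two barriers have one kind of zero: the separated molecules.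

The trifluoromethyl member's barrier stands at 3.3 kcal/mol and the methyl member's at 8.3 kcal/mol in the gas phase; the gap is 5.0 kcal/mol, and the lower barrier is the trifluoromethyl member's.

For the trifluoromethyl member the barrier in a conductor-like polarizable continuum model of acetonitrile is 5.0 kcal/mol, for the methyl member it is 11.2 kcal/mol; the gap is 6.2 kcal/mol, and the lower barrier is the trifluoromethyl member's.

Set against the gas phase, the conductor-like model of acetonitrile moves the trifluoromethyl member's barrier by +1.7 kcal/mol and the methyl member's by +2.9 kcal/mol; with its sign, as the methyl member's barrier less the trifluoromethyl member's, the gap reads +5.0 kcal/mol and then +6.2 kcal/mol: a move of 1.2 kcal/mol.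

For the 57 pairs counted in this class, which 70 reactions make up, barriers move by 2.3 kcal/mol in the median, gaps by 0.5 kcal/mol, each taken without its sign; in eight of ten pairs the gap moves by 0.9 kcal/mol at most; 42 of the pairs have a gap that is called in the gas phase: in the conductor-like model of acetonitrile the order is kept in 36 of these, turned round in none and too close to call in 6; the count holds this pair too.

Should a further pair of this class come up, the gap in the gas phase carries over to the conductor-like model of acetonitrile as it is, within 0.9 kcal/mol in eight cases of ten; a barrier by itself moves by 2.3 kcal/mol in the median, at least twice as far as a gap (0.5 kcal/mol); these numbers are on the change of medium alone, not on how true the continuum model is.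

This pair's own move of the gap, 1.2 kcal/mol, lies beyond the 0.9 kcal/mol of eight in ten; the trifluoromethyl member has the lower barrier in the gas phase and in the conductor-like model of acetonitrile alike: the order holds.

How often such an estimate holds was counted on some computed cases of the class; for further cases it may hold less often.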